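The bonds to be made and broken can be read from the labelled reaction `N#CC[C:4](CC#N)=[S+:6][O-:7].N#C[C:2]#[C:3]C#N>>N#CC[C:4]1(CC#N)[S:6][O:7][C:3](C#N)=[C:2]1C#N`. Two new bonds are needed, C4-C2 and O7-C3, and every atom of both reactants reappears in the product. One reactant is built around C4, which carries two cyanomethyl groups and a double bond to S6, and S6 in turn carries O7. As drawn, S6 bears a formal positive charge and O7 a formal negative charge. C4, S6 and O7 thus make up a three-atom chain with C4 and O7 as its ends. In the other reactant, C2 and C3 are joined by a triple bond, and each bears one cyano group. The two ends of that triple bond are alike, so one ring connectivity results whichever end meets C4. Joining the ends of the chain to C2 and C3 closes a ring of five atoms in the product: C4, S6, O7, C3 and C2. C4-S6 drops to a single bond, and C2-C3 drops to a double bond. S6-O7 is drawn as a single bond on both sides of the arrow, and the drawn product carries no formal charges. In the product, C4 has four single bonds, to S6, to C2 and to the two cyanomethyl groups. S6 has two single bonds, to C4 and O7. C3 holds O7 and one cyano group, while C2 holds C4 and the other. The cyano groups and the methylene groups appear unchanged on both sides. The calculation treats all of this as a single step, and at the saddle point the reacting atoms form a ring of five atoms. How high is the barrier of this step?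

Energies are electronic, at B3LYP-D3(BJ)/def2-SVP; the barrier is counted from the complex of the two partners; each number in a solvent rests on single points at the gas-phase geometries and is set against the gas phase; 0.5 kcal/mol or less counts as about the same. The calculation assigns this step a barrier of 18.3 kcal/mol in the gas phase. With the conductor-like model, acetonitrile lowers the barrier by 0.6 kcal/mol; toluene lowers it by 0.3 kcal/mol: the second counts as about the same as in the gas phase. With SMD, acetonitrile lowers the barrier by 0.7 kcal/mol; toluene raises it by 0.1 kcal/mol: the second counts as about the same as in the gas phase. Which of the two continuum models is used, the conductor-like one or SMD, moves the barrier by no more than 0.5 kcal/mol for either solvent. By charge is meant the IAO charge. The labelled atoms are C2 and C3 of the triple bond and C4, S6 and O7 of the three-atom chain; C4-C2 and O7-C3 form at them, C4-S6 drops to a single bond, and C2-C3 drops to a double bond. Signs aside, the labelled atoms bear 0.31 e less charge at the transition state than at the reactant end of the path. Take 100 steps computed alike whose labelled atoms bear over 0.10 e less charge, signs aside, at the transition state: acetonitrile in the conductor-like model lowers the barrier in 31 of them, leaves it about the same in 36 and raises it in 33; this step is among the 31 with the lower barrier; in SMD acetonitrile lowers this step's barrier.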